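`C=[C:3]=[N+:4]=[C:8](N)[C-:1](C)C`

What do the two reactions share? In both, a chain of four reacting atoms, C1, C8, N4 and C3, closes into a ring of four atoms. C1 carries the formal negative charge and N4 the formal positive charge in the reactant. C8 bears an amino group, and C3 bears a terminal methylene group that remains outside the ring in the product. The one new bond is C1-C3, which forms between the two outer atoms of the chain.

What is changed? Only the group on C1. The methyl member reads `C=[C:3]=[N+:4]=[C:8](N)[C-:1](C)C>>C=[C:3]1[N:4]=[C:8](N)[C:1]1(C)C`, with two methyl groups on C1. The hydrogen member reads `C=[C:3]=[N+:4]=[C:8](N)[CH-:1]C>>C=[C:3]1[N:4]=[C:8](N)[CH:1]1C`, where one of these methyl groups is replaced by hydrogen. The varied position sits directly on an atom that receives the new bond.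

What is open, then? How high is each barrier? How long is C1-C3 at each saddle point? Where on the energy scale does each product stand?

An energy needs its convention before it is quoted: the level is B3LYP-D3/TZVP in the gas phase and the energies are given in electronic energy, unless something else is named; a barrier is counted from the reactant as the data set optimised it on its own. The energies are the RGD1 data set's own, at B3LYP-D3/TZVP; the set assigned each saddle point to its reaction with a trained classifier and reports no path followed from any of them at a DFT level; bond orders and charges are ours, at B3LYP-D3(BJ)/def2-SVP on the data set's geometries.

What does the extra methyl group do to the barrier? The calculation gives a clear statement: going from the hydrogen member to the methyl member raises the barrier in electronic energy at B3LYP-D3/TZVP in the gas phase (above the reactant as the data set optimised it on its own) by 4.7 kcal/mol, from 28.8 kcal/mol to 33.5 kcal/mol.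

Which bond comes next? The varied group stands on C1. The bond to ask about is C1-C3, the only one that the drawn structures show as new. For its length the calculation gives that C1-C3 at the transition state of the hydrogen member, 2.13 Å, is shorter than that bond at the transition state of the methyl member, 2.17 Å.

How does each saddle point stand between its reactant and its product? That question turns on how much the bonds have changed, and for this bond orders are Wiberg bond orders in the IAO basis, at B3LYP-D3(BJ)/def2-SVP on the data set's geometries. By that measure the calculation finds that the transition state is central in both members.

What of the ring once it is made? Both products hold the same ring of four atoms, with the methylene group on C3 and the amino group on C8, and differ only at C1. For the energy of the step the calculation finds that the reaction energy in electronic energy at B3LYP-D3/TZVP in the gas phase (between the molecules of the two sides, each as the data set optimised it on its own) for the hydrogen member, -6.6 kcal/mol, and that for the methyl member, -6.2 kcal/mol, are about the same.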